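`C[CH-:5]/[NH+:4]=[CH:9]/O.C[CH2:7]C`

The bonds to make and break run between the named atoms C5, C7, C9 and H7 of `C[CH-:5]/[NH+:4]=[CH:9]/O.C[CH2:7]C>>C[CH:5]([NH:4][CH2:9]O)[CH:7](C)C`. A class here gathers steps in which the same bonds change; in this step a carbon-carbon bond forms, a carbon-hydrogen bond forms, a carbon-hydrogen bond breaks and a carbon-nitrogen double bond becomes a single bond; its fellow members are steps that start from two molecules, from a public data set, recomputed here. The sorting looks at the changing bonds and at which of them share an atom, at nothing beyond in the molecules; the members hold up to 10 non-hydrogen atoms.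

One partner, `C[CH-:5]/[NH+:4]=[CH:9]/O`, is an open chain with formal charges on neighbouring atoms. C5 carries a methyl group, one hydrogen and the negative charge, and a single bond joins it to N4. N4 carries one hydrogen and the positive charge, and a double bond joins it to C9. C9 carries a hydroxyl group and one hydrogen. The other partner is propane, `C[CH2:7]C`. C7 is its central carbon, with two methyl groups and two hydrogens, and H7 is one of those two hydrogens.

C7-H7 breaks and C9-H7 forms, which hands H7 from the central carbon of propane to the carbon bearing the hydroxyl group. In the same step, C5-C7 forms as the new carbon-carbon bond. Two molecules go in and one comes out, `C[CH:5]([NH:4][CH2:9]O)[CH:7](C)C`. In it, C5 bears a methyl group, one hydrogen, N4 and C7, and C7 bears two methyl groups and one hydrogen. N4 is a neutral amine nitrogen with one hydrogen, and C9 is a methylene carbon between N4 and the hydroxyl group.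

Both barriers are electronic energies in the gas phase, counted from the separated molecules, on geometries from B3LYP-D3(BJ)/def2-SVP. Between B3LYP-D3(BJ)/def2-SVP and ωB97M-V/def2-TZVP this step's barrier moves by +2.5 kcal/mol: from 29.1 kcal/mol to 31.6 kcal/mol. Eight of ten of the 78 steps of its class computed alike show a move between +1.0 kcal/mol and +6.3 kcal/mol, with a median of +3.1 kcal/mol: this step lies inside that span. The class's median move, +3.1 kcal/mol, is smaller than the allowance, so it is the allowance that counts; the barrier at ωB97M-V/def2-TZVP of a next step computed alike is estimated by its barrier at B3LYP-D3(BJ)/def2-SVP with the class's median added, give or take 3.2 kcal/mol: eight of ten or more of the counted steps lay inside. Taken as it is, this step's barrier at B3LYP-D3(BJ)/def2-SVP misses the one at ωB97M-V/def2-TZVP by 2.5 kcal/mol; the sum with the median, 32.2 kcal/mol, is 0.6 kcal/mol off, within the allowance. This step is one of the 78 steps counted.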